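`O=c1o[cH:5][c:4](C(F)(F)F)[cH:9][cH:6]1.C1CC1[C:3]#[CH:1]>>O=C1O[C@@H:5]2[C:4](C(F)(F)F)=[CH:9][C@H:6]1[CH:1]=[C:3]2C1CC1`

`O=c1o[cH:5][c:4](C(F)(F)F)[cH:9][cH:6]1.O=[N+]([O-])c1ccc([C:3]#[CH:1])cc1>>O=C1O[C@H:5]2[C:4](C(F)(F)F)=[CH:9][C@@H:6]1[CH:1]=[C:3]2c1ccc([N+](=O)[O-])cc1`

One class holds both reactions shown: taken from left to right as drawn, either one is a Diels-Alder reaction of a 2-pyrone with an alkyne.

The single change between the two structures is the group on C3: a cyclopropyl group in the cyclopropyl member, a 4-nitrophenyl group in the 4-nitrophenyl member. The left-hand side of each reaction holds two molecules. One is the same pyrone, with a trifluoromethyl group on C4, the ring oxygen on C5 and the carbonyl carbon on C6. The other is a terminal alkyne whose triple bond joins C1, which bears hydrogen, to C3. The right-hand side holds one bicyclic molecule. In both members it has two new bonds, C6-C1 and C5-C3. C5 and C6 are its bridgeheads, linked by three two-atom bridges: the ring oxygen with the carbonyl carbon, C4 with C9, and C3 with C1. No pair of bonded atoms is parted as drawn; what is gone are multiple bonds. C4-C5 drops to a single bond, C6-C9 drops to a single bond, and C9-C4 rises to a double bond. C1-C3, a triple bond on the left, is a double bond on the right. The changed group sits directly on C3, an atom whose bonds change: on the left at one end of the alkyne, on the right on a carbon of the new ring double bond, bonded to the bridgehead C5.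

Structures are not part of the comparison: reactants and products are the gas-phase ones in both media; lower means more negative or less positive, and a lower member is named only where the two differ by more than 1.0 kcal/mol; the level B3LYP-D3(BJ)/def2-SVP and electronic energy are common to the four reaction energies; right-hand side less left-hand side, taken between the separate, relaxed molecules of the two sides: that is either member's reaction energy.

In the gas phase the reaction energy of the cyclopropyl member is -38.6 kcal/mol and that of the 4-nitrophenyl member -38.7 kcal/mol; the two differ by 0.1 kcal/mol: too close to call.

The cyclopropyl member's reaction energy in a conductor-like polarizable continuum model of acetonitrile amounts to -36.9 kcal/mol, the 4-nitrophenyl member's to -38.3 kcal/mol; the difference comes to 1.4 kcal/mol, and the lower value belongs to the 4-nitrophenyl member.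

On paper, the 4-nitrophenyl member's reaction forwards and the cyclopropyl member's backwards add up to an exchange, whose energy is the 4-nitrophenyl member's reaction energy less the cyclopropyl member's.

The shifts from the gas phase to the conductor-like model of acetonitrile are +1.7 kcal/mol (the cyclopropyl member) and +0.4 kcal/mol (the 4-nitrophenyl member): the difference goes from -0.1 kcal/mol to -1.4 kcal/mol, a change of 1.3 kcal/mol.

In this class, where 533 pairs of 315 reactions are counted, a pair's difference changes by a median of 0.5 kcal/mol, against 2.0 kcal/mol for a reaction energy alone, both as sizes; in eight pairs out of ten the change is 0.9 kcal/mol or less; for the 414 pairs that can be ranked in the gas phase, the ranking in the conductor-like model of acetonitrile is the same in 383, reversed in none and too close to call in 31; this pair was itself counted.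

On a further pair from this class, the difference in the gas phase is kept as the estimate in the conductor-like model of acetonitrile, with 0.9 kcal/mol either way covering eight cases out of ten; the ranking is kept in 383 of 414 ranked pairs; one reaction energy alone shifts by 2.0 kcal/mol in the median, at least double the 0.5 kcal/mol of a difference; the accuracy of the continuum model is not what these counts test.

Held against that rule, this pair's difference changes by 1.3 kcal/mol, outside the rule's 0.9 kcal/mol; and a ranking is possible in the conductor-like model of acetonitrile (the 4-nitrophenyl member lower) but not in the gas phase.

How often such an estimate holds was counted on some computed cases of the class; for further cases it may hold less often.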